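Student: Which bonds have to be made and which broken when the two molecules of `CC(C)[N:5]=[N+:6]=[N-:1].CCS(=O)(=O)[C:4]#[N:3]>>CCS(=O)(=O)[c:4]1[n:5](C(C)C)[n:6][n:1][n:3]1` become one?

Tutor: Two bonds have to be made, N5-C4 and N1-N3, and none has to break outright. The step drawn here, read from left to right, is a 1,3-dipolar cycloaddition of an organic azide to a cyano group. Take the left side of the arrow, starting with `CC(C)[N:5]=[N+:6]=[N-:1]`: this is isopropyl azide, a chain of three nitrogens, N5, N6 and N1. N5 carries the isopropyl group, N6 has the formal positive charge and the end atom N1 the formal negative one. The other molecule, `CCS(=O)(=O)[C:4]#[N:3]`, is ethanesulfonyl cyanide. Its cyano group is C4 triply bonded to N3; C4 carries the sulfur of the ethylsulfonyl group, and N3 carries no substituent. The right side holds one molecule, `CCS(=O)(=O)[c:4]1[n:3][n:1][n:6][n:5]1C(C)C`, a neutral tetrazole. Its ring has five members, one carbon and four nitrogens. The new N5-C4 bond joins the substituted end of the azide to the carbon of the cyano group, and the new N1-N3 bond joins the free end of the azide to the cyano nitrogen. C4-N3, a triple bond on the left, is a ring bond on the right; N5-N6 and N6-N1, drawn double on the left, are ring bonds on the right as well. The isopropyl group on N5 and the ethylsulfonyl group on C4 now stand on neighbouring ring atoms, and the formal charges of the azide are gone.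

The geometries, the harmonic frequencies and the energies all come from one level, B3LYP-D3(BJ)/def2-SVP in the gas phase; for both reaction energies the reactant side's energy is taken off the product side's: a difference between the separate, relaxed molecules of the two sides; in this class two molecules become one; each species counts as an ideal gas at 1 atm, 298.15 K; what is called the entropy term is minus the temperature times the change of entropy: plus where entropy is lost, minus where it is gained. In electronic energy the reaction energy is -45.3 kcal/mol, in free energy -27.1 kcal/mol: this step's correction comes to +18.2 kcal/mol. By itself the entropy term is +15.0 kcal/mol: of two molecules' translation and rotation only one molecule's is left in the product; zero-point energy and thermal enthalpy make up the other +3.2 kcal/mol of the correction. Over 30,148 computed steps of every class in which two molecules become one (up to 28 non-hydrogen atoms), the correction has a median of +18.1 kcal/mol, and four in five lie between +16.0 kcal/mol and +19.8 kcal/mol; for a similar step of a class not counted here the rule by the count of molecules says: add 18.1 kcal/mol to its electronic reaction energy; margin 2.1 kcal/mol. That margin comes from the classes counted, most of them cycloadditions, and does not hold for every class: many steps that join two molecules add only about 15 kcal/mol. Among 31 counted steps of this class the median correction is +17.5 kcal/mol; +16.9 kcal/mol to +18.2 kcal/mol holds four in five; this step's own correction lies at the upper end of that range. For a further step of the class: add 17.5 kcal/mol to its electronic reaction energy to obtain the one in free energy; margin 0.7 kcal/mol, and at least four in five of the counted corrections lie that near the median; the two margins come from how far the corrections scatter; the error of the level itself is in neither. The rule by the count of molecules, worked on this step, gives -27.2 kcal/mol where the calculation has -27.1 kcal/mol: 0.1 kcal/mol apart, inside that rule's margin of 2.1 kcal/mol. The class's rule on this step: -45.3 kcal/mol plus 17.5 kcal/mol gives -27.8 kcal/mol, which lies 0.7 kcal/mol from the computed -27.1 kcal/mol, inside the class's margin of 0.7 kcal/mol; on this step the rule by the count of molecules is the closer of the two.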